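The bonds to be made and broken are read off the drawn reaction, `[CH:1]#[N+:3][NH-:2].c1csc([CH:5]=[O:8])c1>>c1csc([C@@H:5]2[NH:2][N:3]=[CH:1][O:8]2)c1`. The step drawn here, read from left to right, is a 1,3-dipolar cycloaddition of a nitrile imine to a carbonyl group. Two bonds form, C1-O8 and N2-C5, and none is drawn as breaking outright. In the nitrile imine `[CH:1]#[N+:3][NH-:2]`, C1 carries one hydrogen and is triply bonded to N3, which bears the formal positive charge; N2, bonded to N3, carries one hydrogen and the formal negative charge. The partner `c1csc([CH:5]=[O:8])c1` is an aldehyde: C5 carries one hydrogen and a thiophene ring, attached at a ring carbon next to sulfur, and is doubly bonded to O8. On the product side, O8-C5 drops to a single bond, and C1-N3 is drawn as a double bond where the nitrile imine has a triple one. The product `c1csc([C@@H:5]2[NH:2][N:3]=[CH:1][O:8]2)c1` is a neutral molecule containing a five-membered ring of one oxygen, two nitrogens and two carbons. In it, C1 bears one hydrogen and N2 bears one hydrogen. C5 is a drawn stereocentre, bearing O8, N2, one hydrogen and the thiophene ring. The energies are electronic, in the gas phase; each reaction energy is taken between the separate, relaxed molecules of the two sides; the geometries come from B3LYP-D3(BJ)/def2-SVP and stay the same at both levels. This step's reaction energy is -50.7 kcal/mol at M06-2X/def2-TZVP and -52.6 kcal/mol at ωB97M-V/def2-TZVP: a shift of -1.9 kcal/mol. For this class (67 counted steps), shifts run from -2.9 kcal/mol to -1.3 kcal/mol in eight cases of ten, with a median of -2.0 kcal/mol; this step, one of those counted, lies inside that span. For a further step of this class, take 2.0 kcal/mol off its reaction energy at M06-2X/def2-TZVP to estimate the one at ωB97M-V/def2-TZVP, usually to within 0.9 kcal/mol, that span's farthest reach from its median; what the margin covers is the shift's spread among the counted steps, not the error of either level. On this step: -50.7 kcal/mol less 2.0 kcal/mol gives -52.7 kcal/mol, against -52.6 kcal/mol at ωB97M-V/def2-TZVP, 0.1 kcal/mol away, inside the margin.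

How often such an estimate holds was counted on some computed cases of the class; for further cases it may hold less often.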